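`[N-:7]=[N+:3]=[O:8].C[C:1](C)=[CH:5]C1OCCO1>>C[C:1]1(C)[N:7]=[N:3][O:8][C@@H:5]1C1OCCO1`

`[N-:7]=[N+:3]=[O:8].COC[CH:5]=[C:1](C)C>>COC[C@@H:5]1[O:8][N:3]=[N:7][C:1]1(C)C`

Each of the two reactions drawn here, read from left to right, is a 1,3-dipolar cycloaddition of nitrous oxide to an alkene.

The single change between the two structures is the group on C5: the 1,3-dioxolan-2-yl member carries there a five-membered ring of two oxygens and three carbons, joined through the carbon that stands between the two oxygens, and the methoxymethyl member carries a methylene bearing a methoxy group. Everything else is common to both. Nitrous oxide is an unbranched chain of three atoms, with N3 at its centre, N7 at one end and O8 at the other. The alkene has its double bond between C1 and C5; C1 bears two methyl groups, and C5 bears one hydrogen beside the varied group. Two bonds form in each reaction, O8-C5 and N7-C1, and none breaks. C5-C1 drops to a single bond, and O8-N3 drops to a single bond. Each of the two alkene carbons gains a bond, so the varied group sits directly on a reacting atom. Each product is a five-membered ring of O8, N3, N7, C1 and C5, with a double bond drawn between N3 and N7 and with C5 drawn as a stereocentre.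

The two barriers have the same kind of zero: the separated molecules; the energies in both media rest on the geometries optimised in the gas phase; the barriers are given in electronic energy, all of them at B3LYP-D3(BJ)/def2-SVP; a gap is called only where it is larger than 1.0 kcal/mol. In the gas phase one finds a barrier of 22.2 kcal/mol for the 1,3-dioxolan-2-yl member and of 23.5 kcal/mol for the methoxymethyl member: the two lie 1.3 kcal/mol apart, and the 1,3-dioxolan-2-yl member has the lower barrier. The 1,3-dioxolan-2-yl member's barrier stands at 23.4 kcal/mol and the methoxymethyl member's at 23.8 kcal/mol in a conductor-like polarizable continuum model of toluene; the gap, 0.4 kcal/mol, is too close to call. With the change of medium the 1,3-dioxolan-2-yl member's barrier moves by +1.2 kcal/mol and the methoxymethyl member's by +0.3 kcal/mol; the gap, the methoxymethyl member's barrier less the 1,3-dioxolan-2-yl member's, goes from +1.3 kcal/mol to +0.4 kcal/mol: a move of 0.9 kcal/mol. Over 214 counted pairs, made of 201 reactions of this class, the sizes of the moves have these medians: 0.2 kcal/mol for a barrier, 0.2 kcal/mol for a gap; for eight of ten gaps the move is 0.5 kcal/mol or less; counted over the 120 pairs whose gap is called in the gas phase: the same order in the conductor-like model of toluene in 114, the other order in none, too close to call in 6; this pair is one of those counted. Should a further pair of this class come up, the gap in the gas phase carries over to the conductor-like model of toluene as it is, within 0.5 kcal/mol in eight cases of ten; a barrier's own median move, 0.2 kcal/mol, does not exceed a gap's 0.2 kcal/mol; these numbers are on the change of medium alone, not on how true the continuum model is. The gap of this pair moves by 0.9 kcal/mol, which lies beyond the 0.5 kcal/mol that covers eight cases of ten; the 1,3-dioxolan-2-yl member has the lower barrier in the gas phase; in the conductor-like model of toluene the two are too close to call.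

How often such an estimate holds was counted on some computed cases of the class; for further cases it may hold less often.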